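How far along its path from reactant to product does the saddle point of this step lie?

Good question, and we can begin with what the drawing tells us about the groups on and beside the reacting atoms: `Fc1ccc([C:8]#[C:4][CH2:6][O:2][CH:5]=[CH2:9])cc1>>Fc1ccc([C:8]([CH2:9][CH:5]=[O:2])=[C:4]=[CH2:6])cc1`. Read the reactant along its chain. A fluorophenyl group sits on C8, and its fluorine stands at the ring position opposite the point of attachment. C8 is one end of the alkyne, and C4 is the other. C4 carries the methylene carbon C6, which bears two hydrogens and is joined to the ether oxygen O2. That oxygen links C6 to C5. C5 bears one hydrogen and is joined by a double bond to C9, the methylene end of the vinyl group. Among the six atoms of this chain, C8 is the one that carries a group other than hydrogen.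

The step drawn here, read from left to right, is a propargyl Claisen-type [3,3]-sigmatropic rearrangement to an allene.

Now let us take the bonds one at a time. One bond forms and one breaks. C9-C8 is the new bond, and it joins the methylene end of the vinyl group to the alkyne carbon that bears the fluorophenyl group. O2-C6 breaks, and this separates the oxygen from the methylene carbon on the alkyne side.

Four further bonds change their order. C5-O2 rises to a double bond, which gives the aldehyde group, with C5 still bearing its hydrogen. C9-C5 drops to a single bond, so C9 becomes a methylene carbon between C8 and the aldehyde carbon. C6-C4 rises to a double bond. C4-C8 is a triple bond in the reactant and a double bond in the product. C4 therefore ends with two double bonds, and the allene runs from C8 through C4 to the terminal methylene carbon C6. C8 keeps its fluorophenyl group and now also carries C9.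

At the saddle point the reacting atoms form a ring of six atoms: C9, C8, C4, C6, O2 and C5.

At B3LYP-D3(BJ)/def2-SVP in the gas phase: electronic energies, counted from the minimum at the reactant end of the path; a bond's progress is the share made of its change in Wiberg bond order between the path's two ends. The barrier comes to 28.1 kcal/mol, the reaction energy to -20.8 kcal/mol. At the saddle point C9-C8 measures 2.25 Å (bond order 0.31) and O2-C6 measures 1.86 Å (bond order 0.47). On the mean the two forming and breaking bonds have come 41% of their way at the saddle point; the 120 steps of its class computed alike show a median of 38%, eight of ten between 32% and 41%: this step lies at the upper edge of that span. These steps split at their median reaction energy, -24.9 kcal/mol: the more downhill half has its saddle points at a median of 37%, the other half at 40%: in this class the bonds have come less far at the saddle points of the more downhill steps; this step is of the less downhill half. Three classes, computed alike and ordered by their median reaction energies, each with that median and, behind it, the median of how far the bonds have come at its saddle points: an allylboration of an aldehyde, 67 steps: -36.4 kcal/mol, 38%; this step's class, 120 steps: -24.9 kcal/mol, 38%; an electrocyclic ring opening of a cyclobutene, 210 steps: -9.5 kcal/mol, 45%.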